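Two cyano groups and a fluorophenyl group sit on or next to the reacting atoms in this step: `N#C[C:5]1=[C:6](C#N)[C@@H:4]2[CH2:10][CH2:11][C@H:9]1[CH:7]=[C:2]2c1ccc(F)cc1>>N#C[c:5]1[c:6](C#N)[cH:4][c:2](-c2ccc(F)cc2)[cH:7][cH:9]1.[CH2:10]=[CH2:11]`. As drawn, from left to right, this step is a retro-Diels-Alder loss of an alkene from a bicyclooctadiene to an arene.

The reactant is a bicyclic diene whose bridgehead carbons, C4 and C9, each carry one hydrogen and are linked by three bridges. One bridge is made of C6 and C5, joined by a double bond, and each of these two carbons bears a cyano group. Another is made of C2 and C7, also joined by a double bond; C2 bears the fluorophenyl group and C7 bears one hydrogen. The remaining bridge is made of the two methylene carbons C10 and C11, joined by a single bond. C4 is bonded to C6, C2 and C10, while C9 is bonded to C5, C7 and C11. The fluorophenyl group therefore stands next to C4, and C9 has the unsubstituted alkene carbon C7 as its neighbour.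

C4-C10 breaks and C9-C11 breaks, which frees the methylene bridge as ethene, and in that molecule C11-C10 rises to a double bond. The other product is a benzene ring of the six carbons C2, C4, C6, C5, C9 and C7. C4-C6, C4-C2, C5-C9 and C9-C7, drawn single in the reactant, gain double-bond character as bonds of that ring. C6-C5 and C7-C2, drawn double in the reactant, become ring bonds of the benzene as well.

The zero of every barrier is the reactant at its lowest located minimum; all barriers rest on electronic energies from B3LYP-D3(BJ)/def2-SVP; every structure stays as optimised in the gas phase; a solvent model changes the energy alone. For this step the calculation gives a barrier of 30.9 kcal/mol in the gas phase and of 30.4 kcal/mol in a conductor-like polarizable continuum model of toluene, and the shift is -0.5 kcal/mol. Looking at all 158 counted steps of this class, the shift of the barrier has -0.4 kcal/mol as its median and -0.6 kcal/mol to -0.1 kcal/mol as the span of eight in ten; this step is one of the counted; it lies within that span. With a further step of the class in view, take 0.4 kcal/mol off its barrier in the gas phase to estimate the one in the conductor-like model of toluene, the margin being 0.3 kcal/mol, the span's greatest distance from the median; the margin is as wide as the shift scatters in the class and says nothing of a model's accuracy; the margin of this class is larger than half of its median shift (0.3 kcal/mol against 0.4 kcal/mol): in eight of ten counted steps the barrier shifts the same way, by -0.6 kcal/mol at one end and -0.1 kcal/mol at the other. On the present step 30.9 kcal/mol less 0.4 kcal/mol comes out at 30.5 kcal/mol, beside 30.4 kcal/mol computed in the conductor-like model of toluene, and that leaves 0.1 kcal/mol, inside the margin; with nothing taken off the gap would be 0.5 kcal/mol.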